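In `C[NH:5][O:7][C:1](N)=O>>C[N@@H+:5]([O-:7])[C:1](N)=O` the bond N5-C1 has to be made and the bond C1-O7 has to be broken. A class here gathers steps in which the same bonds change; in this step a carbon-nitrogen bond forms and a carbon-oxygen bond breaks; its fellow members are steps that start from one molecule, from two public data sets, recomputed here. In the steps of one class the same bonds change and the same ones share an atom; the members have at most 10 non-hydrogen atoms. The reactant is a hydroxylamine in an open chain of six non-hydrogen atoms: its nitrogen carries a methyl group and its oxygen a carbamoyl group. N5 bears the methyl group, one hydrogen and O7. O7 links N5 to C1 and is bonded to those two atoms alone. C1 is the carbonyl carbon, and besides O7 it bears a doubly bonded oxygen and an amino group. No atom of the reactant carries a formal charge. N5 and C1 stand one atom apart in the chain, on either side of O7, so the new bond joins two atoms that already share a neighbour. The carbamoyl group passes from O7 to N5 within one molecule. The product is an amine oxide with N5-C1 as its new bond: N5 now bears four different substituents, carries a formal positive charge and is drawn with a defined configuration, while O7, bonded to N5 alone, carries a formal negative charge. Both barriers are electronic energies in the gas phase, counted from the minimum at the reactant end of the path, on geometries from B3LYP-D3(BJ)/def2-SVP. This step's barrier is 43.5 kcal/mol at B3LYP/def2-SVP and 43.0 kcal/mol at B3LYP-D3(BJ)/def2-SVP: it moves by -0.5 kcal/mol. Of its class 120 steps are computed alike: for them that move has a median of -0.8 kcal/mol, and eight of ten lie between -1.8 kcal/mol and -0.2 kcal/mol: this step lies inside that span. Here the allowance outweighs the class's median move, -0.8 kcal/mol; the barrier at B3LYP-D3(BJ)/def2-SVP of a next step computed alike is estimated by its barrier at B3LYP/def2-SVP with the class's median added, give or take 1.0 kcal/mol: it held in eight of ten or more of these steps. If nothing is added, this step's barrier at B3LYP/def2-SVP is 0.5 kcal/mol off the one at B3LYP-D3(BJ)/def2-SVP; the class's median added gives a sum of 42.7 kcal/mol, 0.3 kcal/mol away: within the allowance. This step is one of the 120 steps counted.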